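`COC[N:7]=[N+:4]=[N-:8].N#Cc1cccc([C:9]#[CH:1])c1`

Start with the structures. The azide has three nitrogens in a row: N7 bears a methoxymethyl group, N4 is the central atom, bonded to N7 and N8, and N8 is the terminal atom with nothing else on it. In the alkyne, C1 is the terminal carbon and carries a hydrogen. C9 bears a benzene ring, and that ring has a cyano group meta to the alkyne.

As drawn: `COC[N:7]=[N+:4]=[N-:8].N#Cc1cccc([C:9]#[CH:1])c1>>COC[n:7]1[n:4][n:8][cH:1][c:9]1-c1cccc(C#N)c1`.

As drawn, from left to right, this step is a 1,3-dipolar cycloaddition of an azide to an alkyne.

Two bonds form, N7-C9 and N8-C1. The product has a five-membered ring of three nitrogens and two carbons, and in it the methoxymethyl group and the benzene ring stand on neighbouring atoms.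

The saddle point and the minima on both sides were optimised at B3LYP-D3(BJ)/def2-SVP, and every other level here is a single point on those geometries. How high is the barrier at the geometry's own level? What does each single point give? How far is each one from the geometry's own level?

What follows is electronic energy at B3LYP-D3(BJ)/def2-SVP in the gas phase, with each barrier counted from the separated molecules, wherever nothing else is named. The calculation finds a barrier that comes to 11.9 kcal/mol in electronic energy above the separated molecules at B3LYP-D3(BJ)/def2-SVP in the gas phase.

The first pair of single points shares a functional and differs in basis set. The pair opens with a barrier that comes to 19.4 kcal/mol in electronic energy above the separated molecules at B3LYP/6-31G(d)//B3LYP-D3(BJ)/def2-SVP in the gas phase. Its partner has a barrier that comes to 20.6 kcal/mol in electronic energy above the separated molecules at B3LYP/def2-SVP//B3LYP-D3(BJ)/def2-SVP in the gas phase. A second pair, again one functional in two basis sets, opens with a barrier that comes to 17.2 kcal/mol in electronic energy above the separated molecules at M06-2X/6-311+G(d,p)//B3LYP-D3(BJ)/def2-SVP in the gas phase. Its partner has a barrier that comes to 20.3 kcal/mol in electronic energy above the separated molecules at M06-2X/def2-TZVP//B3LYP-D3(BJ)/def2-SVP in the gas phase. The last single point stands alone, with a barrier that comes to 16.9 kcal/mol in electronic energy above the separated molecules at ωB97X-D/6-311+G(d,p)//B3LYP-D3(BJ)/def2-SVP in the gas phase.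

Now the reaction energies, in the same order. The geometry's own level comes with a -75.8 kcal/mol reaction energy in electronic energy between the separate, relaxed molecules of the two sides at B3LYP-D3(BJ)/def2-SVP in the gas phase. The first pair has a -69.1 kcal/mol reaction energy in electronic energy between the separate, relaxed molecules of the two sides at B3LYP/6-31G(d)//B3LYP-D3(BJ)/def2-SVP in the gas phase, then a -68.1 kcal/mol reaction energy in electronic energy between the separate, relaxed molecules of the two sides at B3LYP/def2-SVP//B3LYP-D3(BJ)/def2-SVP in the gas phase. The second pair has a -74.2 kcal/mol reaction energy in electronic energy between the separate, relaxed molecules of the two sides at M06-2X/6-311+G(d,p)//B3LYP-D3(BJ)/def2-SVP in the gas phase, then a -71.1 kcal/mol reaction energy in electronic energy between the separate, relaxed molecules of the two sides at M06-2X/def2-TZVP//B3LYP-D3(BJ)/def2-SVP in the gas phase. The last single point has a -76.0 kcal/mol reaction energy in electronic energy between the separate, relaxed molecules of the two sides at ωB97X-D/6-311+G(d,p)//B3LYP-D3(BJ)/def2-SVP in the gas phase.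

Back to the barrier, for the shifts, taken in the same order. Set against B3LYP-D3(BJ)/def2-SVP, B3LYP/6-31G(d)//B3LYP-D3(BJ)/def2-SVP raises the barrier, counted from the separated molecules, by 7.5 kcal/mol; both barriers are in electronic energy in the gas phase. The dispersion term has a number of its own: at B3LYP-D3(BJ)/def2-SVP, in electronic energy, the D3(BJ) dispersion term lowers the barrier, counted from the separated molecules, by 8.7 kcal/mol. Then the second pair: set against B3LYP-D3(BJ)/def2-SVP, M06-2X/6-311+G(d,p)//B3LYP-D3(BJ)/def2-SVP raises the barrier, counted from the separated molecules, by 5.3 kcal/mol; both barriers are in electronic energy in the gas phase. Set against B3LYP-D3(BJ)/def2-SVP, M06-2X/def2-TZVP//B3LYP-D3(BJ)/def2-SVP raises the barrier, counted from the separated molecules, by 8.4 kcal/mol; both barriers are in electronic energy in the gas phase. Last, set against B3LYP-D3(BJ)/def2-SVP, ωB97X-D/6-311+G(d,p)//B3LYP-D3(BJ)/def2-SVP raises the barrier, counted from the separated molecules, by 5.0 kcal/mol; both barriers are in electronic energy in the gas phase.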